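`FC(F)(F)[C:8]#[N+:4][O-:1].C[C:7]1=[CH:2]C1`

Five atoms make up the ring in which the bonds change: O1, N4 and C8 of `FC(F)(F)[C:8]#[N+:4][O-:1]`, and C2 and C7 of `C[C:7]1=[CH:2]C1`. In the first molecule O1 carries the formal negative charge, N4 the positive one, and C8 bears the trifluoromethyl group. In the second, C7 and C2 are the two doubly bonded carbons of a three-membered ring; C7 carries the methyl group, C2 a hydrogen.

What has to happen to reach `C[C@:7]12C[C@H:2]1[C:8](C(F)(F)F)=[N:4][O:1]2`? C8-C2 forms and O1-C7 forms. The drawn triple bond C8-N4 becomes a double bond, and C2-C7 drops to a single bond. The three-membered ring stays, now sharing the C2-C7 edge with the new five-membered ring.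

The drawn structures leave several things open. Where on the path does the energy reach its top, and how high is that? How long are the two new bonds there? Do the carbon-carbon bond and the carbon-oxygen bond close side by side, or one after the other?

Two conventions are needed to follow the path. On bonding, the charges are IAO charges and the bond orders are of Wiberg's kind, in the IAO basis. On energies, energies are given in electronic energy at B3LYP-D3(BJ)/def2-SVP in the gas phase, unless something else is named, and a barrier is counted from the complex of the two partners.

The place to look at is the top of the profile, with the two gaps between the partners and the bond orders across them. In the calculation, 19% into the stretch of the path in which the bonds change, the electronic energy at B3LYP-D3(BJ)/def2-SVP in the gas phase stands at 9.5 kcal/mol above the complex of the two partners; C8-C2 is 2.27 Å long (bond order 0.23), O1-C7 is 2.61 Å long (0.13).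

How high is the climb, then? On the path's own surface the step has a 9.5 kcal/mol barrier in electronic energy above the complex of the two partners at B3LYP-D3(BJ)/def2-SVP in the gas phase. A single-point energy on the same geometries gives an 11.9 kcal/mol barrier in electronic energy above the complex of the two partners at ωB97M-V/def2-TZVP//B3LYP-D3(BJ)/def2-SVP in the gas phase.

Beyond the top, the thing to watch is again the pair of contacts, C8 to C2 at one end of the three-atom unit and O1 to C7 at the other, along with the energy. Near the middle of the stretch, 52% into the stretch of the path in which the bonds change, the electronic energy at B3LYP-D3(BJ)/def2-SVP in the gas phase stands at 11.3 kcal/mol below the complex of the two partners; C8-C2 is 1.77 Å long (bond order 0.80), O1-C7 is 2.29 Å long (0.45).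

That leaves the question of sequence between the two new bonds. Over the computed path as a whole, along the path O1-C7 lags behind C8-C2.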